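`CO/[CH:9]=[CH:4]/[CH2:6][B:1](Cl)Cl>>CO[C@@H:9]([CH:4]=[CH2:6])[B:1](Cl)Cl`

`C[Si](C)(C)/[CH:9]=[CH:4]/[CH2:6][B:1](Cl)Cl>>C[Si](C)(C)[C@H:9]([CH:4]=[CH2:6])[B:1](Cl)Cl`

Read from left to right, both reactions drawn here are of one class: each is a 1,3-borotropic shift of an allylboron compound.

What stays the same in the methoxy member and the trimethylsilyl member is the reacting skeleton. In each reactant a boron atom, B1, carries two chlorine atoms and is bound to the methylene carbon C6; C6 is bound to C4, and C4 is joined by a double bond to C9, which bears one hydrogen and the varied group. The bond changes are the same in both reactions. B1-C9 forms and B1-C6 breaks. The boron ends up at the other end of the three-carbon chain. C4-C9 drops to a single bond, and C6-C4 rises to a double bond. The one change between the reactions is the group on C9: the methoxy member has a methoxy group, attached through its oxygen, and the trimethylsilyl member has a trimethylsilyl group, attached through its silicon. In both, that group stands directly on an atom of the new boron-carbon bond. Each product has C9 bound to B1, to hydrogen, to the varied group and to C4, which begins a vinyl group ending in the methylene carbon C6. The boron keeps its two chlorine atoms, and C9 is drawn as a stereocentre.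

No structure is optimised anew for the other kind of energy: geometries and harmonic frequencies are those of B3LYP-D3(BJ)/def2-SVP; all barriers here come from one level, B3LYP-D3(BJ)/def2-SVP, in the gas phase; at 1.0 kcal/mol or less a gap counts as too close to call; for either member a barrier is the height above the reactant at its lowest located minimum; zero-point-corrected means that the zero-point energy of the harmonic vibrations is added to the electronic energy.

In electronic energy, the methoxy member has a barrier of 33.4 kcal/mol and the trimethylsilyl member one of 21.2 kcal/mol, a gap of 12.2 kcal/mol with the trimethylsilyl member as the lower.

In the zero-point-corrected energy one finds a barrier of 32.6 kcal/mol for the methoxy member and of 21.0 kcal/mol for the trimethylsilyl member; the trimethylsilyl member's is the lower by 11.6 kcal/mol.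

Between electronic energy and the zero-point-corrected energy the two barriers move by -0.8 kcal/mol (the methoxy member) and -0.2 kcal/mol (the trimethylsilyl member); the trimethylsilyl member's barrier less the methoxy member's makes a gap of -12.2 kcal/mol before the change and of -11.6 kcal/mol after, a move of 0.6 kcal/mol.

For the 90 pairs counted in this class, which 91 reactions make up, the median size of a barrier's move is 0.7 kcal/mol, that of a gap's move 0.2 kcal/mol; 0.4 kcal/mol or less holds for eight of ten gaps; where the gap is called in electronic energy, in 56 pairs, the order holds in the zero-point-corrected energy in 54, turns in none and is too close to call in 2; the count holds this pair too.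

Should a further pair of this class come up, carry the gap over from electronic energy to the zero-point-corrected energy unchanged and allow 0.4 kcal/mol, which covers eight cases of ten; a barrier by itself moves by 0.7 kcal/mol in the median, at least twice as far as a gap (0.2 kcal/mol); none of these numbers says how accurate the harmonic treatment is.

For this pair the gap's move is 0.6 kcal/mol: beyond the 0.4 kcal/mol of eight in ten; the pair's order holds: the trimethylsilyl member has the lower barrier in electronic energy and in the zero-point-corrected energy.

How often such an estimate holds was counted on some computed cases of the class; for further cases it may hold less often.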